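`Cl[C:8]1=[C:3](Cl)[C:4](=[O:1])[C:5](=[O:6])[O:2]1`

O2-C5 and C5-C4: hold on to those two labels as you read `Cl[C:8]1=[C:3](Cl)[C:4](=[O:1])[C:5](=[O:6])[O:2]1>>[O+:6]#[C-:5].Cl[C:8](=[O:2])[C:3](Cl)=[C:4]=[O:1]`. The step drawn here, read from left to right, is a loss of carbon monoxide from a furan-2,3-dione to an alpha-oxoketene. What do you start from? A five-membered ring of O2, C5, C4, C3 and C8, with O1 double-bonded to C4, O6 double-bonded to C5, and a chlorine on each of C3 and C8, which share the ring's carbon-carbon double bond. What has to happen? Two bonds break, O2-C5 and C5-C4, and no pair of atoms gets a new bond. C5 leaves with O6 as carbon monoxide, where C5-O6 is drawn triple. And the open chain? O2-C8 rises to a double bond, C3-C8 drops to a single bond, and C4-C3 rises to a double bond, giving an acid chloride at C8 and a ketene at C3 and C4. One level serves throughout, B3LYP-D3(BJ)/def2-SVP, and the energies are electronic; as its zero a barrier has the reactant at its lowest located minimum; no structure was relaxed in a solvent model: each such model acts on the gas-phase geometries as they are. The barrier of this step is 21.6 kcal/mol in the gas phase, 22.5 kcal/mol in a conductor-like polarizable continuum model of toluene: a change of +0.9 kcal/mol. Among the steps counted for the class, 368 in all, this change of medium moves the barrier by +1.7 kcal/mol in the median; +0.9 kcal/mol to +2.0 kcal/mol covers eight of ten steps; this step, itself counted, lies at the lower edge of that span. Where a further step of this class comes in, the class's rule gives that step's barrier in the conductor-like model of toluene as the one in the gas phase plus 1.7 kcal/mol, in most cases within 0.8 kcal/mol (so far does the span reach from its median); the margin takes up the spread of the shift: how near a continuum model comes to a real solvent is another matter. Taking this step as the case, 21.6 kcal/mol plus 1.7 kcal/mol is 23.3 kcal/mol; in the conductor-like model of toluene the calculation finds 22.5 kcal/mol; the two lie 0.8 kcal/mol apart, inside the margin; without the 1.7 kcal/mol of the rule the gap is 0.9 kcal/mol.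

How often such an estimate holds was counted on some computed cases of the class; for further cases it may hold less often.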